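`C=C[N:2]=[N+:7]=[N-:4].CC(=O)OCC[C:6]#[CH:9]>>C=C[n:2]1[n:7][n:4][c:6](CCOC(C)=O)[cH:9]1`

`C[N:2]=[N+:7]=[N-:4].CC(=O)OCC[C:6]#[CH:9]>>CC(=O)OCC[c:6]1[n:4][n:7][n:2](C)[cH:9]1`

Read from left to right, both reactions drawn here are of one class: each is a 1,3-dipolar cycloaddition of an azide to an alkyne.

The alkyne is the same in the vinyl member and the methyl member: a terminal alkyne whose C9 carries hydrogen and whose C6 carries a two-carbon chain ending in the oxygen of an acetate ester. Each azide is an unbranched chain of three nitrogen atoms, N2, N7 and N4, drawn with a formal positive charge on N7 and a formal negative charge on N4. In both members two new bonds form, N2-C9 and N4-C6, joining the two ends of the azide chain to the two alkyne carbons. No bond is drawn as breaking: C9-C6, a triple bond in the alkyne, and N7-N4 both stay in place as bonds of the new ring. The one group that is changed sits directly on N2, an atom that gains a bond: a vinyl group, attached through one carbon of its carbon-carbon double bond, in the vinyl member, and a methyl group in the methyl member. Each product is a triazole, a ring of five atoms, N2, N7, N4, C6 and C9, with the changed group on N2, the ester chain on C6 and hydrogen on C9.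

The kind of energy and the medium stay the same throughout: electronic energy, in the gas phase; each structure is the one optimised at B3LYP-D3(BJ)/def2-SVP, whatever the level of its energy; gaps of 1.0 kcal/mol or less are left uncalled; both members' barriers are counted from the separated molecules. At B3LYP-D3(BJ)/def2-SVP the barrier is 14.2 kcal/mol for the vinyl member and 12.9 kcal/mol for the methyl member, a gap of 1.3 kcal/mol with the methyl member as the lower. The vinyl member comes to a barrier of 18.3 kcal/mol at B3LYP-D3(BJ)/def2-TZVP, the methyl member to one of 17.7 kcal/mol; with 0.6 kcal/mol between the two, the barriers are too close to call. Going from B3LYP-D3(BJ)/def2-SVP to B3LYP-D3(BJ)/def2-TZVP, the barrier of the vinyl member moves by +4.1 kcal/mol, that of the methyl member by +4.8 kcal/mol; the gap, the methyl member's barrier less the vinyl member's, goes from -1.3 kcal/mol to -0.6 kcal/mol: a move of 0.7 kcal/mol. For the 697 pairs counted in this class, which 504 reactions make up, a gap moves by 0.3 kcal/mol in the median where a barrier moves by 3.9 kcal/mol (sizes alone), and by 0.7 kcal/mol or less in eight pairs of ten; of the 370 pairs whose gap is called at B3LYP-D3(BJ)/def2-SVP, the order at B3LYP-D3(BJ)/def2-TZVP is the same in 296, the reverse in 1 and too close to call in 73; this pair is one of those counted. Where a further pair of the class comes in, the estimate of the gap at B3LYP-D3(BJ)/def2-TZVP is the gap at B3LYP-D3(BJ)/def2-SVP, to within 0.7 kcal/mol in eight cases of ten; a barrier by itself moves by 3.9 kcal/mol in the median, at least twice as far as a gap (0.3 kcal/mol); none of these numbers says how accurate either level is. The gap of this pair moves by 0.7 kcal/mol, which lies within the 0.7 kcal/mol that covers eight cases of ten; the methyl member has the lower barrier at B3LYP-D3(BJ)/def2-SVP; at B3LYP-D3(BJ)/def2-TZVP the two are too close to call.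

How often such an estimate holds was counted on some computed cases of the class; for further cases it may hold less often.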